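I look at the drawing before anything else. Here is the step: `C[C:6](=[O:3])[C@H:7](c1ccncc1)[SiH3:5]>>C/[C:6]([O:3][SiH3:5])=[CH:7]/c1ccncc1`. C7 carries the silyl group, the pyridyl ring and one hydrogen. Si5 carries three hydrogens. C6 stands next to C7 and carries a methyl group and the carbonyl oxygen O3. On the right side, Si5 sits on O3, and C7 keeps the ring and its hydrogen. So Si5-O3 forms and Si5-C7 breaks. C6-O3 drops to a single bond, and C7-C6 rises to a double bond. The step drawn here, read from left to right, is a 1,3-shift of a silyl group from carbon to oxygen.

Now I commit to what one would expect from these structures. The forecaster reasoned that nothing else would take part, so the shift should run as one smooth migration with no intermediate. The forecaster pictured silicon bound at once to the carbon it was leaving and the oxygen it was approaching. It reasoned that silicon would accept a fifth ligand readily. It expected the forming Si5-O3 bond to run ahead of the breaking Si5-C7 bond. The forecaster judged the transition state to be central, because silicon should be close to midway between C7 and O3 there. The forecaster reasoned that the barrier would come from breaking a carbon-silicon bond that the new contact only partly compensated.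

I walk the path now. What follows is electronic energy at B3LYP-D3(BJ)/def2-SVP in the gas phase wherever nothing else is named, with each barrier counted from the minimum at the reactant end of the path. The charges are IAO charges and the bond orders are of Wiberg's kind, in the IAO basis. I fix my eye on Si5 and its two partners, O3 and C7. At 24% of the stretch of the path in which the bonds change the electronic energy at B3LYP-D3(BJ)/def2-SVP in the gas phase is 14.8 kcal/mol above the minimum at the reactant end of the path, with Si5-O3 at 2.30 Å (bond order 0.13), Si5-C7 at 1.99 Å (0.75).

Where does the transition state lie? The transition state comes at 58% of the stretch of the path in which the bonds change. The blind forecast that the transition state would be central holds: judged by how far the bond changes have come at the transition state, 55% on average (under 40% early, over 60% late), the transition state is central; the per cent of the stretch says where it lies on the way, which is another measure.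

Do Si5-O3 and Si5-C7 change together or one after the other? Si5-C7 and Si5-O3 are about equally far along at the transition state. On the sequence, the blind forecast that Si5-O3 would change before Si5-C7 along the path stays open: the calculation does not settle it.

How many stages does the path have? The forecast that the path would run in one stage holds: the path has a single stage.

How high is the climb? The calculation gives a barrier of 27.7 kcal/mol in electronic energy above the minimum at the reactant end of the path at ωB97M-V/def2-TZVP//B3LYP-D3(BJ)/def2-SVP in the gas phase. Beside it stands a barrier of 30.6 kcal/mol in electronic energy above the minimum at the reactant end of the path at B3LYP-D3(BJ)/def2-SVP in the gas phase. The blind forecast of 30.0 kcal/mol for the barrier in electronic energy above the minimum at the reactant end of the path at B3LYP-D3(BJ)/def2-SVP in the gas phase lies 0.6 kcal/mol under the calculated value and counts as a hit.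

I go back to Si5 and its two partners. At 99% of the stretch of the path in which the bonds change the electronic energy at B3LYP-D3(BJ)/def2-SVP in the gas phase is 9.8 kcal/mol above the minimum at the reactant end of the path, with Si5-O3 at 1.74 Å (bond order 0.71), Si5-C7 at 2.80 Å (0.03). At 99% of that stretch the path is not yet at its end: the energy there lies 18.9 kcal/mol above the minimum at the product end of the path. The step has a reaction energy in electronic energy between the minima at the two ends of the path at B3LYP-D3(BJ)/def2-SVP in the gas phase that comes to -9.1 kcal/mol.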